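I start with the drawings. The first partner is `[O-:1][N+:3]#[C:9]C1CC1`. Its carbon C9 carries a cyclopropyl ring and is joined to N3, which bears the formal positive charge. O1 at the end bears the negative one. The second partner is `CO/[CH:4]=[CH:5]/C#N`. C4 carries the methoxy group, C5 carries the cyano group, and the two groups stand trans across the double bond. The product is `CO[C@@H:4]1[C:9](C2CC2)=[N:3][O:1][C@H:5]1C#N`. I read off what must happen. C9-C4 forms. O1-C5 forms. The reacting atoms make a ring of five atoms at the transition state.

Now the height of the step. The forecaster reasoned that the cyclopropyl group should neither speed nor hinder the approach. It reasoned that the cyano and methoxy groups would give the alkene a small frontier-orbital gap in both directions. On the energy released, the forecaster argued that two new sigma bonds would replace two pi bonds. It thought that the new ring would cost little, so a strongly exothermic step was expected.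

I need a convention before any number: what follows is electronic energy at ωB97M-V/def2-TZVP on geometries from B3LYP-D3(BJ)/def2-SVP in the gas phase wherever nothing else is named, with each barrier counted from the separated molecules. For this saddle point the calculation gives a barrier in electronic energy above the separated molecules at ωB97M-V/def2-TZVP//B3LYP-D3(BJ)/def2-SVP in the gas phase that comes to 18.3 kcal/mol. On the barrier: the blind forecast of 13.5 kcal/mol for the barrier in electronic energy above the separated molecules at ωB97M-V/def2-TZVP//B3LYP-D3(BJ)/def2-SVP in the gas phase lies 4.8 kcal/mol under the calculated value. Across the whole step I find a reaction energy of -37.2 kcal/mol in electronic energy between the separate, relaxed molecules of the two sides at ωB97M-V/def2-TZVP//B3LYP-D3(BJ)/def2-SVP in the gas phase. The blind forecast of -41.0 kcal/mol for the reaction energy in electronic energy between the separate, relaxed molecules of the two sides at ωB97M-V/def2-TZVP//B3LYP-D3(BJ)/def2-SVP in the gas phase lies 3.8 kcal/mol under the calculated value.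

Next question: from where do I count? The two partners can form a complex before they react. From that zero the computed result is a barrier in electronic energy above the complex of the two partners at ωB97M-V/def2-TZVP//B3LYP-D3(BJ)/def2-SVP in the gas phase that comes to 26.6 kcal/mol. At the geometry's own level, counted from the complex of the two partners the barrier in electronic energy at B3LYP-D3(BJ)/def2-SVP in the gas phase is 10.9 kcal/mol higher than counted from the separated molecules. One caution: in a basis of this size each partner borrows the other's basis functions once the two are close, which lowers the complex and the transition state by a few kcal/mol against the separated molecules (basis-set superposition).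

Last, I keep the geometries and change the level. Side by side, with the saddle point and the minima on both sides kept as optimised at B3LYP-D3(BJ)/def2-SVP, the barrier in electronic energy above the separated molecules in the gas phase comes to 13.3 kcal/mol at B3LYP-D3(BJ)/def2-SVP, 11.8 kcal/mol at B3LYP-D3(BJ)/6-31G(d), 19.2 kcal/mol at M06-2X/6-311+G(d,p), 21.8 kcal/mol at M06-2X/def2-TZVP and 18.3 kcal/mol at ωB97M-V/def2-TZVP.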